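`C=C[N:7]=[N+:8]=[N-:2].Fc1ccccc1[C:4]#[CH:5]>>C=C[n:7]1[n:8][n:2][c:4](-c2ccccc2F)[cH:5]1`

`CC[N:7]=[N+:8]=[N-:2].Fc1ccccc1[C:4]#[CH:5]>>CC[n:7]1[n:8][n:2][c:4](-c2ccccc2F)[cH:5]1`

Each of the two reactions drawn here, read from left to right, is a 1,3-dipolar cycloaddition of an azide to an alkyne.

What stays the same in both reactions is the alkyne and the chain of the azide. The alkyne is terminal: C5 bears a hydrogen, and C4 bears a phenyl ring with a fluorine on the ring carbon next to the point of attachment. The azide is a linear chain of three nitrogen atoms, N7, N8 and N2, in which N7 carries the substituent, N8 bears the formal positive charge and N2 the formal negative charge. In the vinyl member and the ethyl member alike, two bonds form, N7-C5 and N2-C4, and no bond breaks as drawn. The one group that is changed is the substituent on N7: a vinyl group in the vinyl member, an ethyl group in the ethyl member. It sits directly on an atom that gains a bond, and its own atoms form none of the new bonds. In the vinyl member, the carbon attached to N7 is part of a carbon-carbon double bond; in the ethyl member, that carbon is a methylene joined to a methyl end. Each product is a triazole, a five-membered ring of N7, N8, N2, C4 and C5, with the hydrogen on C5, the fluorophenyl group on C4 and the changed group on N7.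

No structure is optimised anew for either level: the geometries are those of B3LYP-D3(BJ)/def2-SVP; all barriers here are electronic energies in the gas phase; for either member a barrier is the height above the separated molecules; two barriers that lie 1.0 kcal/mol or less apart count as too close to call.

The barriers at M06-2X/def2-TZVP are 24.2 kcal/mol for the vinyl member and 22.1 kcal/mol for the ethyl member: the two lie 2.1 kcal/mol apart, and the ethyl member has the lower barrier.

At ωB97M-V/def2-TZVP, the vinyl member has a barrier of 21.5 kcal/mol and the ethyl member one of 19.7 kcal/mol; the gap is 1.8 kcal/mol, and the lower barrier is the ethyl member's.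

The change from M06-2X/def2-TZVP to ωB97M-V/def2-TZVP moves the vinyl member's barrier by -2.7 kcal/mol and the ethyl member's by -2.4 kcal/mol: the gap (the ethyl member's barrier less the vinyl member's) goes from -2.1 kcal/mol to -1.8 kcal/mol and so moves by 0.3 kcal/mol.

Taking the counted pairs of the class together, 420 pairs of 327 reactions, 2.6 kcal/mol is the median size of a barrier's move and 0.1 kcal/mol that of a gap's; eight of ten gaps move by 0.3 kcal/mol or less; the order that is called at M06-2X/def2-TZVP, in 229 pairs, stands at ωB97M-V/def2-TZVP in 217, is turned round in none and is too close to call in 12; this pair is among those counted.

Turning to a further pair of the class, the gap at M06-2X/def2-TZVP stands for the gap at ωB97M-V/def2-TZVP, give or take 0.3 kcal/mol in eight cases of ten; the barriers themselves move at least twice as far: 2.6 kcal/mol in the median against 0.1 kcal/mol; how true either level is lies outside these numbers.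

The gap of this pair moves by 0.3 kcal/mol, which lies within the 0.3 kcal/mol that covers eight cases of ten; and the order stands: the lower barrier is the ethyl member's at M06-2X/def2-TZVP and at ωB97M-V/def2-TZVP.

How often such an estimate holds was counted on some computed cases of the class; for further cases it may hold less often.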